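`C(C1(C[C@H](OC1=O)C[N:5]1CCC(c2ccccc2)CC1)CC)C.C=C[CH2:1][Br:7]`

A: Two bonds are at stake, N5-C1 and C1-Br7, in this reaction: `C(C1(C[C@H](OC1=O)C[N:5]1CCC(c2ccccc2)CC1)CC)C.C=C[CH2:1][Br:7]>>C=C[CH2:1][N@+:5]1(C[C@@H]2CC(CC)(CC)C(=O)O2)CC[C@@H](c2ccccc2)CC1.[Br-:7]`. N5-C1 forms and C1-Br7 breaks.

B: Read me the atoms.

A: In the substrate the amine nitrogen belongs to a six-membered ring. That nitrogen is N5. It has three carbon neighbours in the reactant and four in the product, where it bears a formal positive charge. C1 is the methylene carbon of the allyl bromide, and Br7 appears on the product side as bromide.

The step is a halide displacement at carbon by a tertiary amine.

B: How large is the barrier? Does one number serve, or does each kind of energy and each zero give another?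

A: For the numbers, values are gas-phase electronic energy, counted from the separated molecules, if nothing else is said. The origin of both energies and geometries is OrbMol v2, a neural network potential.

B: So what is the first figure?

A: The step has a barrier that comes to 21.2 kcal/mol above the isolated molecules, in electronic energy. A single initial conformer underlies the barrier.

B: And what happens when we turn to free energy?

A: In the treatment after Grimme, each vibration's entropy lies between that of a harmonic oscillator and that of a free rotor, the softer vibrations lying nearer the rotor, while zero-point energy and enthalpy stay harmonic. Here in free energy (1 atm, 298 K, low modes after Grimme), the barrier from the isolated molecules lies 15.6 kcal/mol above its value in electronic energy. The step then has a barrier that comes to 36.8 kcal/mol above the separated molecules, in free energy.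

B: Two partners meet in this step. Does the count have a second zero?

A: Yes, the same saddle point has a barrier that comes to 27.5 kcal/mol above the two partners' complex, in electronic energy. The electronic barrier is 6.3 kcal/mol higher from the complex of both partners than from the isolated molecules.

B: And the free energy on that second zero?

A: There the saddle point has a barrier that comes to 30.2 kcal/mol above the complex of the two partners, in free energy. The potential approximates ωB97M-V/def2-TZVPD.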